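In `[Cl:8][C:1][Cl:9]`, C1 carries the two chlorine atoms Cl8 and Cl9 and no other substituent. In `CC(=O)OCC[C:7]#[CH:2]`, C2 is the terminal alkyne carbon and bears its hydrogen, while C7 carries a two-carbon chain that ends at the oxygen of an ester group. The step as drawn is `[Cl:8][C:1][Cl:9].CC(=O)OCC[C:7]#[CH:2]>>CC(=O)OCC[C:7]1=[CH:2][C@@:1]1([Cl:8])[Cl:9]`. The step drawn here, read from left to right, is an addition of a singlet carbene to an alkyne (a cyclopropene forms). Two bonds form, C1-C2 and C1-C7, and C2-C7 drops to a double bond. C1, C2 and C7 then make up a three-membered ring, with both chlorine atoms on C1.

From the structures one would expect the two chlorine atoms to stabilise the carbene by lone-pair donation and so to make it less electrophilic, which should raise the barrier. The forecaster reasoned that the ester group would have almost no effect on the barrier or on the reaction energy. It judged that an alkyne would be a poorer partner for this carbene than an alkene. It expected part of the cost of forming the three-membered ring to be felt already at the transition state. For the whole step, the forecaster reasoned that the two new carbon-carbon sigma bonds would outweigh the one pi bond consumed. That gain was expected to be tempered by the three-membered ring with its double bond and by the loss of the chlorine stabilisation of the free carbene.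

The level is ωB97M-V/def2-TZVP//B3LYP-D3(BJ)/def2-SVP in the gas phase and the energies are given in electronic energy, unless something else is named; a barrier is counted from the separated molecules. For the saddle point of this addition, the calculation finds a 4.7 kcal/mol barrier in electronic energy above the separated molecules at ωB97M-V/def2-TZVP//B3LYP-D3(BJ)/def2-SVP in the gas phase. On the height of this climb, the blind forecast of 10.0 kcal/mol for the barrier in electronic energy above the separated molecules at ωB97M-V/def2-TZVP//B3LYP-D3(BJ)/def2-SVP in the gas phase lies 5.3 kcal/mol over the calculated value. Between the two ends of the step stands a -68.0 kcal/mol reaction energy in electronic energy between the separate, relaxed molecules of the two sides at ωB97M-V/def2-TZVP//B3LYP-D3(BJ)/def2-SVP in the gas phase. The blind forecast of -42.0 kcal/mol for the reaction energy in electronic energy between the separate, relaxed molecules of the two sides at ωB97M-V/def2-TZVP//B3LYP-D3(BJ)/def2-SVP in the gas phase lies 26.0 kcal/mol over the calculated value.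

The same saddle point can be quoted in other kinds of energy. With the zero-point vibrations included, it comes to a 5.3 kcal/mol barrier in electronic energy with zero-point energy above the separated molecules at ωB97M-V/def2-TZVP//B3LYP-D3(BJ)/def2-SVP in the gas phase. Going from electronic energy to electronic energy with zero-point energy at B3LYP-D3(BJ)/def2-SVP in the gas phase moves the barrier, counted from the separated molecules, by 0.6 kcal/mol, which counts as about the same. Next comes a 5.1 kcal/mol barrier in enthalpy above the separated molecules at ωB97M-V/def2-TZVP//B3LYP-D3(BJ)/def2-SVP in the gas phase. Going from electronic energy to enthalpy at B3LYP-D3(BJ)/def2-SVP in the gas phase moves the barrier, counted from the separated molecules, by 0.4 kcal/mol, which counts as about the same. The harmonic treatment of the free energy yields a 16.3 kcal/mol barrier in free energy (harmonic, 1 atm) above the separated molecules at ωB97M-V/def2-TZVP//B3LYP-D3(BJ)/def2-SVP in the gas phase. Going from electronic energy to free energy (harmonic, 1 atm) at B3LYP-D3(BJ)/def2-SVP in the gas phase raises the barrier, counted from the separated molecules, by 11.6 kcal/mol.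

The treatment of low modes after Grimme places the entropy of each vibration between that of a harmonic oscillator and that of a free rotor, closer to the rotor the softer the vibration, while zero-point energy and enthalpy stay harmonic. With that treatment the calculation arrives at a 17.6 kcal/mol barrier in free energy (low modes after Grimme, 1 atm) above the separated molecules at ωB97M-V/def2-TZVP//B3LYP-D3(BJ)/def2-SVP in the gas phase. Going from electronic energy to free energy (low modes after Grimme, 1 atm) at B3LYP-D3(BJ)/def2-SVP in the gas phase raises the barrier, counted from the separated molecules, by 12.8 kcal/mol.

The standard state is the remaining choice. The harmonic treatment then yields a 14.4 kcal/mol barrier in free energy (harmonic, 1 M) above the separated molecules at ωB97M-V/def2-TZVP//B3LYP-D3(BJ)/def2-SVP in the gas phase, and the treatment after Grimme yields a 15.7 kcal/mol barrier in free energy (low modes after Grimme, 1 M) above the separated molecules at ωB97M-V/def2-TZVP//B3LYP-D3(BJ)/def2-SVP in the gas phase. Going from electronic energy to free energy (harmonic, 1 M) at B3LYP-D3(BJ)/def2-SVP in the gas phase raises the barrier, counted from the separated molecules, by 9.7 kcal/mol. Going from electronic energy to free energy (low modes after Grimme, 1 M) at B3LYP-D3(BJ)/def2-SVP in the gas phase raises the barrier, counted from the separated molecules, by 11.0 kcal/mol.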